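`C=C[C:5]#[N+:8][O-:1].COC(=O)[C:7]1=[CH:3]C(=O)C=CC1=O>>C=C[C:5]1=[N:8][O:1][C@@H:3]2C(=O)C=CC(=O)[C@:7]12C(=O)OC`

`C=C[C:5]#[N+:8][O-:1].O=C1C=CC(=O)[CH:3]=[C:7]1Cl>>C=C[C:5]1=[N:8][O:1][C@H:3]2C(=O)C=CC(=O)[C@@:7]12Cl`

The two reactions drawn here belong to one class: read from left to right, each is a 1,3-dipolar cycloaddition of a nitrile oxide to an alkene.

The single change between the two structures is the group on C7, one of the atoms that gains a new bond in the reaction: the methoxycarbonyl member carries a methoxycarbonyl group there, joined to the ring through its carbonyl carbon, and the chloro member carries a chlorine atom. The rest of the two drawings is common to them. One partner is the same molecule in both reactions, a nitrile oxide whose carbon, C5, bears a vinyl group. C5 is triply bonded to N8, which holds a formal positive charge, and N8 is bonded to O1, which holds a formal negative charge. The other partner is a substituted para-benzoquinone, a six-membered carbon ring with two carbonyl groups opposite each other and two ring double bonds. One of these is C7-C3, and C3 bears a hydrogen atom. In both reactions two bonds form, C5-C7 and O1-C3, and no bond is drawn as breaking. C7-C3 drops to a single bond, C5-N8 is a double bond in the product, and the formal charges on N8 and O1 are gone. Each product has a new five-membered ring of C5, N8, O1, C3 and C7, fused to the six-membered ring along C7-C3. The vinyl group stays on C5, and the other ring double bond and both ring carbonyl groups are drawn unchanged.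

Both members' barriers are counted from the separated molecules; a gap is called only where it is larger than 1.0 kcal/mol; the numbers compared are electronic energies in the gas phase; each structure is the one optimised at B3LYP-D3(BJ)/def2-SVP, whatever the level of its energy. At B3LYP-D3(BJ)/def2-SVP, the methoxycarbonyl member has a barrier of 2.4 kcal/mol and the chloro member one of 7.1 kcal/mol: the methoxycarbonyl member has the lower barrier, by 4.7 kcal/mol. At B3LYP-D3(BJ)/def2-TZVP one finds a barrier of 7.2 kcal/mol for the methoxycarbonyl member and of 11.2 kcal/mol for the chloro member; the gap is 4.0 kcal/mol, and the lower barrier is the methoxycarbonyl member's. The barriers move by +4.8 kcal/mol for the methoxycarbonyl member and by +4.1 kcal/mol for the chloro member between B3LYP-D3(BJ)/def2-SVP and B3LYP-D3(BJ)/def2-TZVP; taken as the chloro member's barrier less the methoxycarbonyl member's, the gap is +4.7 kcal/mol at B3LYP-D3(BJ)/def2-SVP and +4.0 kcal/mol at B3LYP-D3(BJ)/def2-TZVP, a move of 0.7 kcal/mol. Across 781 counted pairs of 884 reactions in this class, a single barrier moves by a median of 2.8 kcal/mol, the gap of a pair by a median of 0.3 kcal/mol, signs left aside; eight of ten gaps stay within 0.7 kcal/mol; the order that is called at B3LYP-D3(BJ)/def2-SVP, in 445 pairs, stands at B3LYP-D3(BJ)/def2-TZVP in 378, is turned round in none and is too close to call in 67; the count takes in this pair too. As for a further pair of this class, the gap at B3LYP-D3(BJ)/def2-TZVP is usually found within 0.7 kcal/mol of the gap at B3LYP-D3(BJ)/def2-SVP; a barrier by itself moves by 2.8 kcal/mol in the median, at least twice as far as a gap (0.3 kcal/mol); none of these numbers says how accurate either level is. With 0.7 kcal/mol, the move of this pair's gap lies within the allowance of 0.7 kcal/mol; the order of the two holds, with the methoxycarbonyl member the lower at B3LYP-D3(BJ)/def2-SVP as at B3LYP-D3(BJ)/def2-TZVP.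

How often such an estimate holds was counted on some computed cases of the class; for further cases it may hold less often.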